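The question is what stands on each side of `C[C@:7]1(c2ccncc2)[CH2:1][O:9][C:3]1=O>>C[C:7](c1ccncc1)=[C:3]=O.[CH2:1]=[O:9]`, and which bonds between the labelled atoms are gone or new. C7 bears a methyl group and a pyridine ring, joined through the ring carbon opposite the nitrogen, and it is a stereocentre as drawn; C3 bears the carbonyl oxygen; C1 is a methylene carbon; O9 is the ring oxygen of the ester linkage. The step drawn here, read from left to right, is a [2+2] cycloreversion of a beta-lactone to a ketene and a carbonyl compound.

The reactant `C[C@:7]1(c2ccncc2)[CH2:1][O:9][C:3]1=O` is one molecule with a four-membered ring of three carbons and one oxygen. That ring runs from C7 through C1 and O9 to C3 and closes on C7. Two bonds break, C7-C1 and O9-C3, and they stand opposite each other in the ring. C7-C3 rises to a double bond, and C1-O9 rises to a double bond. No new pair of atoms is bonded on the product side. One product is the ketene `C[C:7](=[C:3]=O)c1ccncc1`, which holds C7 and C3; C7 is a stereocentre in the reactant and none in the ketene. The other product is formaldehyde, `[CH2:1]=[O:9]`, which holds C1 and O9.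

A reaction energy here is the product side's energy less the reactant side's, taken between the separate, relaxed molecules of the two sides; the level is B3LYP-D3(BJ)/def2-SVP in the gas phase, for geometries and harmonic frequencies too; throughout this class one molecule becomes two. A correction of -5.2 kcal/mol leads from this step's reaction energy of 33.9 kcal/mol in electronic energy to 28.7 kcal/mol with zero-point energy. Every vibration keeps some energy even at absolute zero, its zero-point energy; where one molecule splits, some of its vibrations turn into translation and rotation of the two parts, which takes from the product side's zero-point energy. Taking every class together, over 8,144 computed steps in which one molecule becomes two, none larger than 24 non-hydrogen atoms, the median correction is -3.8 kcal/mol, four in five from -5.0 kcal/mol to -2.4 kcal/mol; without a class to go by, the estimate is the electronic reaction energy less 3.8 kcal/mol, give or take 1.4 kcal/mol. Among 167 counted steps of this class the median correction is -5.1 kcal/mol; -5.8 kcal/mol to -4.6 kcal/mol holds four in five; the step told here stands inside that range. The finer rule puts the reaction energy with zero-point energy of a further step of the class at its electronic reaction energy less 5.1 kcal/mol, margin 0.7 kcal/mol (how far that range reaches from its median); such a margin covers the correction alone and says nothing of how accurate either reaction energy is. For this step the coarser estimate is 30.1 kcal/mol, the computed value 28.7 kcal/mol: 1.4 kcal/mol away, inside the coarser rule's margin of 1.4 kcal/mol. Worked with the class's median, 33.9 kcal/mol less 5.1 kcal/mol comes to 28.8 kcal/mol, 0.1 kcal/mol from the computed 28.7 kcal/mol, inside the class's margin of 0.7 kcal/mol; of the two the class's rule lands nearer.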